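`[H]/N=[C:3](/C)[C:9](C)(C)/[N:6]=[CH:7]/C`

Look for the bond you have to make, C3-N6, and the bond you have to break, C9-C3, in `[H]/N=[C:3](/C)[C:9](C)(C)/[N:6]=[CH:7]/C>>[H]/N=[C:3](C)\[N+:6](=[CH:7]/C)[C-:9](C)C`. The steps classed with this one are steps that start from one molecule, taken from two public data sets and computed anew; they share one pattern of bonds with it: a carbon-nitrogen bond forms and a carbon-carbon bond breaks. The sorting looks at the changing bonds and at which of them share an atom, at nothing beyond in the molecule; the members hold up to 10 non-hydrogen atoms.

What is the reactant, then? You have an open chain with C9 in its middle, a saturated carbon that carries two methyl groups and is joined to both C3 and N6. What sits on C3? It is an imine carbon: it carries a methyl group and a double bond to a nitrogen that holds one hydrogen. N6 is the nitrogen of another imine, with a double bond to C7, and C7 carries a methyl group and a hydrogen. Now read the change as a shift of C3 from C9 over to the neighbouring atom, N6. At the saddle point, you see C3, N6 and C9 form a three-membered ring, and C7 lies outside it. And the product? N6 now carries three carbons, C3, C7 and C9, and a formal positive charge. C9 has lost C3 and carries a formal negative charge beside its two methyl groups.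

On geometries from B3LYP-D3(BJ)/def2-SVP throughout: electronic energies in the gas phase, with barriers from the minimum at the reactant end of the path. The barrier of this step: 63.8 kcal/mol at M06-2X/def2-TZVP; 67.3 kcal/mol at ωB97M-V/def2-TZVP; the move, +3.5 kcal/mol. Eight of ten of the 297 steps of its class computed alike show a move between -1.4 kcal/mol and +2.3 kcal/mol, with a median of -0.6 kcal/mol: this step lies over the upper end of that span. A median move of -0.6 kcal/mol is less than the scatter around it: the allowance counts for more than the median; take the barrier at M06-2X/def2-TZVP of a next step computed alike and add the median of its class; the barrier at ωB97M-V/def2-TZVP should lie within 2.9 kcal/mol of that: in the class itself that held for eight of ten or more of the steps. This step's own barriers, 63.8 kcal/mol at M06-2X/def2-TZVP and 67.3 kcal/mol at ωB97M-V/def2-TZVP, differ by 3.5 kcal/mol; the class's median added gives a sum of 63.2 kcal/mol, 4.1 kcal/mol away: outside the allowance; here the barrier at M06-2X/def2-TZVP taken as it is lies nearer than the sum. This step is itself among the 297 steps counted.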